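`C[CH:4](C)[CH2:8][N:5](C#N)[NH2:1]`

N5 of the reactant carries three groups as drawn: an amino group, whose nitrogen is N1, a cyano group, and an isobutyl group attached through its methylene carbon C8. Next to C8 in that chain stands C4, a branching carbon with two methyl groups and one hydrogen. The step as drawn is `C[CH:4](C)[CH2:8][N:5](C#N)[NH2:1]>>[H]/[N:1]=[N+:5](\C#N)[CH2-:8].C[CH2:4]C`. The bonds that change in this step: a carbon-hydrogen bond forms, a carbon-carbon bond breaks, a hydrogen-nitrogen bond breaks and a nitrogen-nitrogen single bond becomes a double bond; the members of its class, steps that start from one molecule, drawn from a public data set and recomputed here, share this pattern. Of a structure only the changing bonds, and which of them have an atom in common, decide on membership; 10 non-hydrogen atoms is the largest member's size. One molecule enters and two leave. H1 is one of the two hydrogens of the amino group, and it ends on C4: N1-H1 breaks and C4-H1 forms. C4-C8 breaks in the same step, which separates the branching carbon from the methylene carbon. C4 ends as the central carbon of propane, `CCC`, with the former H1 in the place that C8 held beside the two methyl groups and the hydrogen already there. The other product, `[H]/[N:1]=[N+:5](/[CH2-:8])C#N`, is new in its nitrogen-nitrogen double bond. In it N1 bears one hydrogen, N5 bears the cyano group and a formal positive charge, and C8, a methylene end, bears a formal negative charge. The geometries come from B3LYP-D3(BJ)/def2-SVP; the barriers, electronic energies in the gas phase, count from the minimum at the reactant end of the path. 85.7 kcal/mol at B3LYP/def2-SVP, 85.0 kcal/mol at B3LYP-D3(BJ)/def2-SVP: this step's barrier moves by -0.7 kcal/mol between the two. The 57 steps of its class computed alike show -0.4 kcal/mol in the median for that change, eight of ten between -0.9 kcal/mol and +0.3 kcal/mol: this step lies inside that span. The class's median move is small, -0.4 kcal/mol, so it is the allowance that counts; take the barrier at B3LYP/def2-SVP of a next step computed alike and add the median of its class; the barrier at B3LYP-D3(BJ)/def2-SVP should lie within 0.7 kcal/mol of that: the sum lay that near in eight of ten or more of the steps counted. With nothing added this step's barriers at B3LYP/def2-SVP and at B3LYP-D3(BJ)/def2-SVP lie 0.7 kcal/mol apart; with the median added the sum reads 85.3 kcal/mol and misses by 0.3 kcal/mol: within the allowance. This step is one of the 57 steps counted.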